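The forecaster could see the structures, the bonds that change, the level, the medium and the question put to it. It could see no number of the calculation: no energy, no length, no bond order, no charge. The step is drawn as `[CH2:5]=[O+:8][O-:2].Clc1cccc([CH:1]=[CH2:6])c1>>Clc1cccc([C@@H:1]2[CH2:5][O:8][O:2][CH2:6]2)c1`.

The step drawn here, read from left to right, is a 1,3-dipolar cycloaddition of a carbonyl oxide to an alkene.

Partner A is `[CH2:5]=[O+:8][O-:2]`, which bears O2, C5 and O8, and partner B is `[CH2:6]=[CH:1]c1cccc(Cl)c1`, which bears C1 and C6.

What can be read off the drawing? In partner A, C5 is a methylene end with a double bond to O8. O8 carries the formal positive charge and is bonded to O2, which carries the formal negative charge. In partner B, C1 and C6 are the two carbons of the vinyl group. C1 bears the ring, on which the chlorine stands meta, and C6 is the terminal methylene. Two new bonds form, C5-C1 and O2-C6. C5-O8 drops to a single bond, and C1-C6 drops to a single bond. The product `Clc1cccc(C2COOC2)c1` holds a five-membered ring with two adjacent oxygen atoms.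

What lengths would someone with only these structures guess? The forecaster reasoned that O2 was the more nucleophilic end of partner A. The forecaster reasoned that C6 was the natural site of attack because positive character at C1 would be stabilised by the attached ring, but it mistook the polarity, since a nucleophile attacking C6 would build negative character at C1. On that mistaken premise, it judged that the meta chlorine would weaken this stabilisation only slightly. O2-C6 was expected to run ahead and to be fairly short at the transition state, and C5-C1 was expected to lag and to stay long.

How far along the path should the transition state lie? The transition state should lie early because both forming bonds should still be long there, with the ring only beginning to pucker.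

How high should the barrier be? The forecaster judged partner A to be very reactive and expected a low intrinsic barrier. The forecaster reasoned that an entropic penalty would still apply, even counted from the complex, for organising two fragments into a ring-forming geometry. That penalty should lift the free-energy barrier above the intrinsic one.

Now the calculation, and the saddle point itself. The optimised structure is endo and has a single imaginary frequency of 192i cm-1. Of the stretching of the two forming bonds in the imaginary mode, C5-C1 makes up 56%, and of the stretching of the two forming bonds in the imaginary mode, O2-C6 makes up 44%.

What of the carbon-carbon bond that forms? The computed path carries C5-C1 at 1.55 Å at the product end of the path and C5-C1 at 2.47 Å at the transition state. The forecast of 2.45 Å for C5-C1 was 0.02 Å too short, which counts as a hit.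

And the carbon-oxygen bond that forms? For this bond, the optimised geometries have O2-C6 at 1.42 Å at the product end of the path and O2-C6 at 2.36 Å at the transition state. The forecast of 2.05 Å for O2-C6 was 0.31 Å too short.

The electrons come next. The charges are IAO charges and the bond orders are of Wiberg's kind, in the IAO basis, at B3LYP-D3(BJ)/def2-SVP. Of the two bonds drawn double in the partners, the saddle point has C5-O8 with a bond order of 1.44 at the transition state and C1-C6 with a bond order of 1.67. For the new bonds it has C5-C1 with a bond order of 0.19 and O2-C6 with a bond order of 0.20. On average the two forming bonds stand at 19% of their change in bond order. The blind forecast that the transition state would be early holds: the saddle point is early.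

Does charge pass between the partners? Partner B has given up 0.04 e of charge at the transition state, and partner A has taken up 0.04 e of charge at the transition state.

What does it take to reach this geometry? What follows is free energy (low modes after Grimme, 1 atm) at ωB97M-V/def2-TZVP on geometries from B3LYP-D3(BJ)/def2-SVP in the gas phase wherever nothing else is named, with each barrier counted from the complex of the two partners. For the deformation of the two partners, the electronic distortion energy of partner A at B3LYP-D3(BJ)/def2-SVP in the gas phase, 3.1 kcal/mol, is larger than that of partner B, 1.8 kcal/mol. Against those two costs stands an electronic interaction energy of -12.0 kcal/mol between the two distorted partners at the transition state at B3LYP-D3(BJ)/def2-SVP in the gas phase.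

Where does the path end? The step as a whole has a reaction energy in free energy (low modes after Grimme, 1 atm) between the minima at the two ends of the path at ωB97M-V/def2-TZVP//B3LYP-D3(BJ)/def2-SVP in the gas phase that comes to -56.2 kcal/mol.

How high is the climb to the saddle point? In the calculation, on the geometries optimised at B3LYP-D3(BJ)/def2-SVP, the saddle point's and those of the minima on both sides, the barrier in free energy (low modes after Grimme, 1 atm) above the complex of the two partners in the gas phase comes to 3.5 kcal/mol at B3LYP-D3(BJ)/def2-SVP, 3.3 kcal/mol at B3LYP-D3(BJ)/6-31G(d), 3.9 kcal/mol at B3LYP-D3(BJ)/def2-TZVP, 2.5 kcal/mol at PBE0-D3(BJ)/def2-SVP and 4.3 kcal/mol at ωB97M-V/def2-TZVP. The blind forecast of 15.0 kcal/mol for the barrier in free energy (low modes after Grimme, 1 atm) above the complex of the two partners at ωB97M-V/def2-TZVP//B3LYP-D3(BJ)/def2-SVP in the gas phase was 10.7 kcal/mol too high.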